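A: The forecaster thought at once of an acyl transfer inside one molecule. In `N/[N:9]=[C:2](\N)[CH2:8][CH:4]=O` the formyl carbon C4 hangs on the methylene carbon C8, and in `N[N:9]([CH:4]=O)[C:2](N)=[CH2:8]` it hangs on the nitrogen N9.

B: What links the two ends?

A: C2 does. C8 and N9 are both bonded to C2, so C4, C8, C2 and N9 close a ring of four atoms at the transition state. C4-N9 forms and C8-C4 breaks. C8-C2 rises to a double bond. C2-N9 drops to a single bond.

B: How did the forecaster get from there to a barrier?

A: The forecaster reasoned that a shift through so narrow a ring should cost a great deal, and it reasoned that breaking a carbon-carbon single bond would add to the cost. It thought the lone pair on N9 could push toward the carbonyl carbon C4. The two amino groups were expected to make that nitrogen a better nucleophile. The forecaster concluded that the climb should exceed that of an ordinary nucleophilic addition but stay under that of a bare hydrocarbon shift of the same kind.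

B: And the geometry at the top?

A: The forecaster pictured C4 bound in part to both partners, with the carbonyl oxygen expected to take up negative charge. Both partial bonds should then be stretched, and the forecaster thought their orders would be alike. It judged the two sides to be nearly balanced in energy, so it expected a central transition state.

B: Then the lengths. Where does C8-C4 start?

A: The optimised reactant has C8-C4 measuring 1.52 Å at the reactant end of the path. At the saddle point the same bond appears as C8-C4 measuring 1.92 Å at the transition state.

B: Against the forecast?

A: The forecast of 2.05 Å for C8-C4 was 0.13 Å too long, which counts as a hit.

B: The new bond next.

A: The saddle point has C4-N9 measuring 1.55 Å, and the path ends with C4-N9 measuring 1.38 Å at the product end of the path. On that distance, the blind forecast of 1.95 Å for C4-N9 at the transition state was 0.40 Å too long.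

B: How far have the bonds come in bond order?

A: A convention is needed here: charges are IAO charges and bond orders are Wiberg bond orders in the IAO basis, at B3LYP-D3(BJ)/def2-SVP. In that measure, C4-N9 stands at 64% of its change in bond order at the transition state, and C8-C4 stands at 44% of its change in bond order.

B: So which of the two has gone further?

A: At the transition state, C4-N9 is further along than C8-C4. The orders themselves are C4-N9 with a bond order of 0.76 at the transition state and C8-C4 with a bond order of 0.56. The two orders lie further apart than the forecaster expected.

B: What about the two bonds that only change order?

A: The calculation finds C8-C2 with a bond order of 1.13 and C2-N9 with a bond order of 1.41.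

B: Do the charges move?

A: N9 is the atom to look at: N9 with a charge of -0.28 e at the reactant end of the path stands beside N9 with a charge of -0.09 e at the transition state. For the methylene carbon, C8 with a charge of -0.31 e at the reactant end of the path stands beside C8 with a charge of -0.45 e at the transition state.

B: And where does the saddle point sit overall?

A: Over both bonds, the two forming and breaking bonds have made 54% of their change in bond order on average. Also, the path runs in one stage. As to its place on the path, the blind forecast that the transition state would be central holds: the saddle point is central.

B: Now the energies. Under which convention?

A: Throughout, the level is M06-2X/def2-TZVP//B3LYP-D3(BJ)/def2-SVP in the gas phase and the energies are given in electronic energy, unless something else is named; a barrier is counted from the minimum at the reactant end of the path. The two ends of the path are linked by a reaction energy in electronic energy between the minima at the two ends of the path at M06-2X/def2-TZVP//B3LYP-D3(BJ)/def2-SVP in the gas phase that comes to -2.5 kcal/mol.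

B: How high is the climb, and does it depend on the functional?

A: With the geometry's own method there is a barrier of 34.3 kcal/mol in electronic energy above the minimum at the reactant end of the path at B3LYP-D3(BJ)/def2-SVP in the gas phase. A second single point yields a barrier of 36.5 kcal/mol in electronic energy above the minimum at the reactant end of the path at ωB97M-V/def2-TZVP//B3LYP-D3(BJ)/def2-SVP in the gas phase. The reference value is a barrier of 36.6 kcal/mol in electronic energy above the minimum at the reactant end of the path at M06-2X/def2-TZVP//B3LYP-D3(BJ)/def2-SVP in the gas phase.

B: The verdict there?

A: The blind forecast of 36.0 kcal/mol for the barrier in electronic energy above the minimum at the reactant end of the path at M06-2X/def2-TZVP//B3LYP-D3(BJ)/def2-SVP in the gas phase was 0.6 kcal/mol too low, which counts as a hit.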